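`N[CH:5](N)[C:8](N)(N)[C:1](=O)O`

Three bonds are at stake as the structures are drawn: C5-H5 breaks, C8-C1 breaks, and C1-H5 forms. The bond C8-C5 rises to a double bond in the same step.

Where do these atoms sit in the starting molecule `N[CH:5](N)[C:8](N)(N)[C:1](=O)O`? C5 carries two amino groups and the hydrogen H5. Its neighbour C8 carries two further amino groups and the carboxyl carbon C1. H5 and C1 are thus substituents on adjacent carbons, and the hydrogen has to travel from C5 to the carbon that leaves C8.

What comes out of that exchange? The carboxyl group departs with H5 on its carbon as `O=[CH:1]O`, and the four amino groups remain on the new alkene `N[C:5](N)=[C:8](N)N`.

What does the saddle point look like? The reacting atoms C5, H5, C1 and C8 form a ring of four atoms there.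

How high is the pass through that ring, and how does the energy of the products stand against that of the reactant? Before any number a convention is needed: energies are given in electronic energy at B3LYP-D3(BJ)/def2-SVP in the gas phase, unless something else is named, and a barrier is counted from the minimum at the reactant end of the path. On its own geometries, the calculation gives a barrier of 53.3 kcal/mol in electronic energy above the minimum at the reactant end of the path at B3LYP-D3(BJ)/def2-SVP in the gas phase. For the balance of the step it gives a reaction energy of 3.9 kcal/mol in electronic energy between the minima at the two ends of the path at B3LYP-D3(BJ)/def2-SVP in the gas phase.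

How much do these two numbers move when other functionals with another basis set are applied as single points to the same saddle point and the same minima?

The next functional by name yields a barrier of 60.0 kcal/mol in electronic energy above the minimum at the reactant end of the path at M06-2X/def2-TZVP//B3LYP-D3(BJ)/def2-SVP in the gas phase. Set against the starting value, going from B3LYP-D3(BJ)/def2-SVP to M06-2X/def2-TZVP//B3LYP-D3(BJ)/def2-SVP, in electronic energy in the gas phase, raises the barrier, counted from the minimum at the reactant end of the path, by 6.7 kcal/mol. For the products, the same treatment gives a reaction energy of 10.3 kcal/mol in electronic energy between the minima at the two ends of the path at M06-2X/def2-TZVP//B3LYP-D3(BJ)/def2-SVP in the gas phase.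

What does the remaining functional say about the same stationary points? For the pass the calculation gives a barrier of 59.4 kcal/mol in electronic energy above the minimum at the reactant end of the path at ωB97M-V/def2-TZVP//B3LYP-D3(BJ)/def2-SVP in the gas phase. In terms of the shift, going from B3LYP-D3(BJ)/def2-SVP to ωB97M-V/def2-TZVP//B3LYP-D3(BJ)/def2-SVP, in electronic energy in the gas phase, raises the barrier, counted from the minimum at the reactant end of the path, by 6.1 kcal/mol. The balance of the step then comes out as a reaction energy of 11.3 kcal/mol in electronic energy between the minima at the two ends of the path at ωB97M-V/def2-TZVP//B3LYP-D3(BJ)/def2-SVP in the gas phase.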